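The forecaster thought of two unequal nitrogen ends on seeing `C/[N:8]=[N+:1](\C)[N-:4]c1ccc(Br)cc1.Br[C:9]#[CH:5]>>C[N:8]1[N:1](C)[N:4](c2ccc(Br)cc2)[CH:5]=[C:9]1Br`. As drawn, from left to right, this step is a 1,3-dipolar cycloaddition of an azimine to an alkyne. Partner A is `C/[N:8]=[N+:1](\C)[N-:4]c1ccc(Br)cc1`, which bears N1, N4 and N8, and partner B is `[CH:5]#[C:9]Br`, which bears C5 and C9. In partner A, N4 carries the formal negative charge and the aryl group, N1 carries the formal positive charge and a methyl group, and N8 carries a methyl group and the double bond to N1. In partner B, C9 bears the bromine and C5 bears a hydrogen. The new bonds N8-C9 and N4-C5 form and close a five-membered ring. The N8-N1 bond drops to a single bond, and C9-C5 drops from a triple to a double bond.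

The forecaster reasoned that the anionic, aryl-bearing N4 should be the more nucleophilic end. It reasoned that the bromine on C9 should polarize the triple bond and make C5 electron-poor. The N4-C5 bond was therefore expected to be the more advanced one, and N8-C9 was expected to trail it, with the bromine and the methyl group on N8 in its way. The forecaster judged azimines to be reactive, high-energy dipoles and partner B to be a reasonably activated alkyne. The forecaster assumed that bending the dipole ends and the linear alkyne should not be very costly. These two points were expected to fix its estimate of the barrier. It reasoned that turning a weak pi system and a dipole into two sigma bonds should be strongly exothermic. It concluded that the saddle point should resemble the separated reactants, with long forming bonds, and that the transition state should be early.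

At the saddle point the reacting atoms form a ring of five atoms, and the calculation shows a single imaginary frequency of 405i cm-1. The optimised structure has an N8-C9 distance of 2.11 Å at the transition state. The forecast of 2.40 Å for N8-C9 was 0.29 Å too long. The second new bond comes out with an N4-C5 distance of 2.22 Å. The forecast of 2.20 Å for N4-C5 was 0.02 Å too short, which counts as a hit. In the motion across the saddle, N8-C9 makes up 56% of the stretching of the two forming bonds in the imaginary mode, and N4-C5 makes up 44% of the stretching of the two forming bonds in the imaginary mode. The ring of the product closes at an N8-C9 distance of 1.40 Å at the product end of the path and an N4-C5 distance of 1.44 Å.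

How far have the bonds come? Bond orders are Wiberg bond orders in the IAO basis, at B3LYP-D3(BJ)/def2-SVP. The new bonds carry a bond order of 0.35 for N8-C9 at the transition state and a bond order of 0.29 for N4-C5. The bonds of the old framework stand at a bond order of 1.30 for N8-N1, a bond order of 1.28 for N1-N4 and a bond order of 2.46 for C9-C5. N8-C9 has covered 32% of the way to its product bond order, and N4-C5 has covered 29% of the way to its product bond order. The forecast that N4-C5 would be the more advanced bond does not hold: N8-C9 is shorter and slightly further along. The two forming bonds have made 30% of their change in bond order on average, with a synchronicity of 0.95 at the transition state. The blind forecast that the transition state would be early holds: the saddle point is early. Along the path the bonds change in one stage.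

The energies come next. The level is PBE0-D3(BJ)/def2-TZVP//B3LYP-D3(BJ)/def2-SVP in the gas phase and the energies are given in electronic energy, unless something else is named; a barrier is counted from the separated molecules. Between the frontier orbitals of the two partners, the gap from the HOMO of partner B to the LUMO of partner A at B3LYP-D3(BJ)/def2-SVP, 5.8 eV, is larger than the gap from the HOMO of partner A to the LUMO of partner B at B3LYP-D3(BJ)/def2-SVP, 5.5 eV. Closing the ring brings a -62.1 kcal/mol reaction energy in electronic energy between the separate, relaxed molecules of the two sides at PBE0-D3(BJ)/def2-TZVP//B3LYP-D3(BJ)/def2-SVP in the gas phase. On the way to the saddle point, the 13.3 kcal/mol of electronic energy to distort partner A, the 13.3 kcal/mol of electronic energy to distort partner B and the electronic interaction energy of -15.3 kcal/mol between them add up to the barrier of 11.3 kcal/mol in electronic energy above the separated molecules at B3LYP-D3(BJ)/def2-SVP in the gas phase. The step faces a 13.7 kcal/mol barrier in electronic energy above the separated molecules at PBE0-D3(BJ)/def2-TZVP//B3LYP-D3(BJ)/def2-SVP in the gas phase. The blind forecast of 16.0 kcal/mol for the barrier in electronic energy above the separated molecules at PBE0-D3(BJ)/def2-TZVP//B3LYP-D3(BJ)/def2-SVP in the gas phase was 2.3 kcal/mol too high.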